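The question is how high the barrier lies in the step `FC(F)[C:5]#[N+:6][S-:1].CO[C:4]1=[CH:3]CCC1=O>>CO[C@@:4]12C(=O)CC[C@@H:3]1[C:5](C(F)F)=[N:6][S:1]2`, how long the two forming bonds are at the transition state and where that transition state sits on the path. The forecaster thought that the linear dipole would add across the ring double bond in one concerted event. As drawn, from left to right, this step is a 1,3-dipolar cycloaddition of a nitrile sulfide to an alkene. Partner A is `FC(F)[C:5]#[N+:6][S-:1]`, which bears S1, C5 and N6, and partner B is `CO[C:4]1=[CH:3]CCC1=O`, which bears C3 and C4.

In partner A the chain runs from S1 through N6 to C5, and C5 carries the difluoromethyl group. Partner B is a five-membered ring with one ketone carbonyl. Its double bond joins C3 and C4, and C4 carries the methoxy group beside that carbonyl. The new bonds are C5-C3 and S1-C4, while C3-C4 drops to a single bond and C5-N6 drops from a triple to a double bond. The product holds a new five-membered ring that contains sulfur and nitrogen.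

The forecaster reasoned that the difluoromethyl group would draw density from the dipole and lower its acceptor level. It expected the methoxy group to push density into the double bond and to make C3 the nucleophilic end. The adjacent carbonyl should oppose this in part. C5 should seek C3, and the soft sulfur end should reach for C4. The forecaster argued that sulfur bonds would be long by nature and that the quaternary centre in the making at C4 would delay the sulfur contact. It expected the two forming bonds to be unequal at the saddle point, with S1-C4 the longer. The forecaster expected the trisubstituted double bond and that quaternary centre to add to the barrier. It reasoned that counting from a preformed complex would remove the main cost of meeting but would still leave a loss of residual freedom. The forecaster reasoned that the dipole would be only partly bent and the alkene only partly pyramidalized, so the transition state should sit midway and be central.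

Now the energies. Barriers are counted from the complex of the two partners; unless something else is named they are given in free energy (harmonic, 1 atm), in the gas phase, at ωB97M-V/def2-TZVP//B3LYP-D3(BJ)/def2-SVP. The calculation gives a barrier of 9.9 kcal/mol in free energy (harmonic, 1 atm) above the complex of the two partners at ωB97M-V/def2-TZVP//B3LYP-D3(BJ)/def2-SVP in the gas phase. The blind forecast of 22.0 kcal/mol for the barrier in free energy (harmonic, 1 atm) above the complex of the two partners at ωB97M-V/def2-TZVP//B3LYP-D3(BJ)/def2-SVP in the gas phase lies 12.1 kcal/mol over the calculated value. Next comes a reaction energy in free energy (harmonic, 1 atm) between the minima at the two ends of the path at ωB97M-V/def2-TZVP//B3LYP-D3(BJ)/def2-SVP in the gas phase that comes to -43.3 kcal/mol.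

The saddle point carries a single imaginary frequency of 256i cm-1. At the carbon end of the dipole the optimised structure has a C5-C3 distance of 2.27 Å at the transition state. The forecast of 2.20 Å for C5-C3 is 0.07 Å shorter than the calculated value and counts as a hit. At the sulfur end the same structure has an S1-C4 distance of 3.26 Å. The forecast of 2.60 Å for S1-C4 is 0.66 Å shorter than the calculated value. The path ends with a C5-C3 distance of 1.51 Å at the product end of the path and an S1-C4 distance of 1.91 Å.

Among the frontier orbitals, the gap from the HOMO of partner A to the LUMO of partner B at B3LYP-D3(BJ)/def2-SVP, 5.3 eV, is larger than the gap from the HOMO of partner B to the LUMO of partner A at B3LYP-D3(BJ)/def2-SVP, 4.8 eV. The next question is how far the charges and the bonds have moved. The bond orders are of Wiberg's kind, in the IAO basis and the charges are IAO charges, at B3LYP-D3(BJ)/def2-SVP. Partner B has given up 0.06 e of charge at the transition state, and partner A has taken up 0.06 e of charge at the transition state. For the cost of deformation, the electronic distortion energy of partner B at B3LYP-D3(BJ)/def2-SVP in the gas phase, 3.7 kcal/mol, is smaller than that of partner A, 7.4 kcal/mol. Against these distortions stands an electronic interaction energy of -16.2 kcal/mol between the two distorted partners at the transition state at B3LYP-D3(BJ)/def2-SVP in the gas phase.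

The two forming bonds show a C5-C3 bond order of 0.23 at the transition state and an S1-C4 bond order of 0.09. At the same point the dipole and the double bond show a C5-N6 bond order of 2.19 and a C3-C4 bond order of 1.50. C5-C3 stands at 23% of its change in bond order, and S1-C4 stands at 9% of its change in bond order. On average the two forming bonds stand at 16% of their change in bond order, with a synchronicity of 0.58 at the transition state. Along the path the bonds change in one stage. The blind forecast that the transition state would be central does not hold: the saddle point is early.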